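Bonds to make and break in `COC(=O)CC[C:4]#[CH:2].C[S:8][OH:1]>>COC(=O)CC[C:4](=[CH2:2])[S@@:8](C)=[O:1]`: C2-H1 and C4-S8 form, O1-H1 breaks. The step drawn here, read from left to right, is a syn addition of a sulfenic acid to an alkyne over five centres, giving the vinyl sulfoxide.

The alkyne `[CH:2]#[C:4]CCC(=O)OC` is terminal: C2 is the end carbon and carries one hydrogen of its own, and C4 is the inner carbon and carries a chain of two methylene groups that ends in a methyl ester. In the sulfenic acid `C[S:8][OH:1]`, S8 carries a methyl group and O1, and O1 carries H1, the one hydrogen on oxygen. The five centres are O1, H1, C2, C4 and S8. Both new bonds go to the two alkyne carbons: H1 passes from O1 to C2, and S8 joins C4. C2-C4, triple in the alkyne, is drawn double in the product. In the vinyl sulfoxide `[CH2:2]=[C:4](CCC(=O)OC)[S@@:8](C)=[O:1]`, C2 is a terminal methylene carbon bearing the former H1 and its original hydrogen; C4 bears S8 and the chain; S8 bears its methyl group and is drawn with a defined configuration, with O1 now double-bonded to it.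

Electronic energies in the gas phase, barriers from the separated molecules; both levels on geometries from B3LYP-D3(BJ)/def2-SVP. Between B3LYP-D3(BJ)/def2-SVP and B3LYP-D3(BJ)/def2-TZVP this step's barrier moves by +2.4 kcal/mol: from 5.9 kcal/mol to 8.3 kcal/mol. The moves of 338 steps computed alike in its class have the median +1.7 kcal/mol; eight of ten moves range from +1.2 kcal/mol to +2.8 kcal/mol: this step lies inside that span. Take the barrier at B3LYP-D3(BJ)/def2-SVP of a next step computed alike and add the median of its class; the barrier at B3LYP-D3(BJ)/def2-TZVP should lie within 1.1 kcal/mol of that: eight of ten or more of the counted steps lay inside. With nothing added this step's barriers at B3LYP-D3(BJ)/def2-SVP and at B3LYP-D3(BJ)/def2-TZVP lie 2.4 kcal/mol apart; counting the median in, the sum is 7.6 kcal/mol, the distance 0.7 kcal/mol: within the allowance. This step belongs to the 338 steps counted.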